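Begin with what the drawing shows, and trust nothing else yet. The sulfine `CC(C)/[CH:7]=[S+:3]/[O-:1]` carries an isopropyl group on its carbon C7, which is bonded to S3, and S3 is bonded to O1. It meets one of two alkenes: the isopropoxy member brings `C=COC(C)C` and the 2-furyl member brings `C=Cc1ccco1`. The reaction of the isopropoxy member is drawn as `CC(C)/[CH:7]=[S+:3]/[O-:1].CC(C)O[CH:9]=[CH2:6]>>CC(C)O[C@H:9]1[O:1][S:3][C@@H:7](C(C)C)[CH2:6]1`, and that of the 2-furyl member as `CC(C)/[CH:7]=[S+:3]/[O-:1].c1coc([CH:9]=[CH2:6])c1>>CC(C)[C@@H:7]1[S:3][O:1][C@H:9](c2ccco2)[CH2:6]1`. Both alkenes end in an unsubstituted methylene, C6, and their other alkene carbon, C9, carries the group that varies. In one member an oxygen is bonded to C9, in the other a ring carbon of the furan. C7-C6 forms and O1-C9 forms, so the varied group sits directly on an atom that gains a bond.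

What should that group do to the barrier? The forecaster reasoned that the terminal alkene carbon C6 would attack the sulfine carbon C7. It reasoned that C9 would carry a developing positive charge. The forecaster judged that an oxygen lone pair would stabilise that charge much better than a 2-furyl ring. It concluded that the isopropoxy alkene would have the lower barrier, and it expected a gap of definite size.

Barriers are counted from the separated molecules; unless something else is named they are given in electronic energy, in the gas phase, at ωB97M-V/def2-TZVP//B3LYP-D3(BJ)/def2-SVP. On the order of the two members, the blind forecast that the isopropoxy member would have the lower barrier holds: the barrier in electronic energy above the separated molecules at ωB97M-V/def2-TZVP//B3LYP-D3(BJ)/def2-SVP in the gas phase for the isopropoxy member, 12.7 kcal/mol, is lower than that for the 2-furyl member, 13.9 kcal/mol. How wide is the gap between them? The barrier in electronic energy above the separated molecules at ωB97M-V/def2-TZVP//B3LYP-D3(BJ)/def2-SVP in the gas phase of the isopropoxy member lies 1.2 kcal/mol below that of the 2-furyl member. The blind forecast of 3.0 kcal/mol for the gap by which the isopropoxy member would lie below the other, both barriers taken in electronic energy above the separated molecules at ωB97M-V/def2-TZVP//B3LYP-D3(BJ)/def2-SVP in the gas phase, came out 1.8 kcal/mol too large, which counts as a hit.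

A gap between two barriers leaves open what happens at each transition state. What must be known there is how each forming bond stands. Bond orders are Wiberg bond orders in the IAO basis, at B3LYP-D3(BJ)/def2-SVP.

The varied group stands on C9. The bond to ask about next is O1-C9. How long is it in each member? O1-C9 at the transition state of the isopropoxy member, 2.48 Å, is shorter than that bond at the transition state of the 2-furyl member, 2.75 Å. And what of C7-C6, at the methylene end of the alkene? The two members are about the same in the C7-C6 distance and the mean share of their change in bond order that the two forming bonds have made, all at the transition state. Which forming bond has come further within each member? At the transition state of the isopropoxy member, O1-C9 is less advanced than C7-C6. At the transition state of the 2-furyl member, O1-C9 is less advanced than C7-C6. How evenly do the bonds change? The synchronicity at the transition state of the isopropoxy member, 0.62, is larger than that at the transition state of the 2-furyl member, 0.44. And where on the path does each saddle point lie? The transition state is early in both members.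

Where does the step end? The reaction energy in electronic energy between the separate, relaxed molecules of the two sides at ωB97M-V/def2-TZVP//B3LYP-D3(BJ)/def2-SVP in the gas phase for the isopropoxy member, -40.7 kcal/mol, is lower than that for the 2-furyl member, -32.8 kcal/mol. One check on the barriers remains: the barrier in electronic energy above the separated molecules at B3LYP-D3(BJ)/def2-SVP in the gas phase for the isopropoxy member, 1.3 kcal/mol, is lower than that for the 2-furyl member, 3.0 kcal/mol.

Does the barrier go with the O1-C9 distance at the transition state in this pair?

In this pair the lower barrier in electronic energy above the separated molecules at ωB97M-V/def2-TZVP//B3LYP-D3(BJ)/def2-SVP in the gas phase goes with the shorter O1-C9 distance at the transition state.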